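First thought on seeing `F[C:9]([CH:6]=[CH2:3])=[CH2:7].c1cc(C[CH:1]=[O:4])co1>>F[C:9]1=[CH:6][CH2:3][O:4][C@@H:1](Cc2ccoc2)[CH2:7]1`: a ring closes. The forecaster thought at once of a six-membered ring built from the aldehyde's carbon-oxygen double bond and the four carbons of the fluorinated chain. As drawn, from left to right, this step is a hetero-Diels-Alder reaction of a diene with a heterodienophile. Partner A is `[CH2:3]=[CH:6][C:9](=[CH2:7])F`, which bears C3, C6, C7 and C9, and partner B is `[O:4]=[CH:1]Cc1ccoc1`, which bears C1 and O4.

I read the drawing before anything else. Two bonds form: C7-C1 and C3-O4. C7 and C3 are the two ends of the carbon chain in partner A. C1 and O4 are the two atoms of the aldehyde double bond in partner B. In the product C1-O4 drops to a single bond. C9-C6 rises to a double bond. C7-C9 and C6-C3 each drop to a single bond. The fluorine stays on C9, right beside C7. C1 keeps its hydrogen and a methylene group joined to a five-membered ring with one oxygen. I have the skeleton.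

Now the forecaster's reasoning, step by step. The forecaster reasoned that the fluorine on C9 would act as a weak donor through its lone pairs. It reasoned that this would raise the electron density at C7 and make that end the nucleophilic one. The forecaster judged C1 to be the electrophilic end of the aldehyde. The forecaster expected C7-C1 to lead at the transition state and C3-O4 to trail and still be long. The forecaster argued that an aldehyde with no Lewis acid and no withdrawing group would react sluggishly. It concluded that the barrier should be higher than for a typical all-carbon case with an activated dienophile. The forecaster pictured the transition state as central in overall progress.

I move to the calculation now. The computed path is the exo one, and its reacting atoms form a ring of six atoms. The saddle point has a single imaginary frequency of 554i cm-1.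

I take the carbon-carbon contact next. The optimised structure has a C7-C1 distance of 2.01 Å at the transition state. The forecast of 2.05 Å for C7-C1 was 0.04 Å too long, which counts as a hit.

Then the carbon-oxygen contact. Here I read a C3-O4 distance of 2.07 Å. The forecast of 2.35 Å for C3-O4 was 0.28 Å too long.

For scale I look at the finished ring, where the path ends with a C7-C1 distance of 1.53 Å at the product end of the path and a C3-O4 distance of 1.41 Å.

Now I ask what the step costs. Unless the sentence names something else, read every energy as electronic energy with zero-point energy at ωB97M-V/def2-TZVP on geometries from B3LYP-D3(BJ)/def2-SVP in the gas phase and every barrier as measured from the separated molecules. The step as a whole comes to a reaction energy of -22.4 kcal/mol at ωB97M-V/def2-TZVP//B3LYP-D3(BJ)/def2-SVP in the gas phase, in electronic energy with zero-point energy, between the separate, relaxed molecules of the two sides. The climb to the saddle point is a barrier of 25.9 kcal/mol at ωB97M-V/def2-TZVP//B3LYP-D3(BJ)/def2-SVP in the gas phase, in electronic energy with zero-point energy, above the separated molecules. The blind forecast of 27.0 kcal/mol for the barrier in electronic energy with zero-point energy above the separated molecules at ωB97M-V/def2-TZVP//B3LYP-D3(BJ)/def2-SVP in the gas phase was 1.1 kcal/mol too high, which counts as a hit.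

Next the frontier orbitals. I set the two pairs side by side. The gap from the HOMO of partner A to the LUMO of partner B at B3LYP-D3(BJ)/def2-SVP, 5.8 eV, is larger than the gap from the HOMO of partner B to the LUMO of partner A at B3LYP-D3(BJ)/def2-SVP, 5.0 eV.

Now the electrons and the bonds themselves. By bond order is meant the Wiberg bond order in the IAO basis, by charge the IAO charge, at B3LYP-D3(BJ)/def2-SVP. I check the charge on each partner. Partner A has given up 0.22 e of charge at the transition state, and partner B has taken up 0.22 e of charge at the transition state.

I turn to the forming bonds. The saddle point shows a C7-C1 bond order of 0.49 at the transition state and a C3-O4 bond order of 0.33. C7-C1 has covered 50% of the way to its product bond order, and C3-O4 has covered 34% of the way to its product bond order. In the chain of partner A I read a C9-C6 bond order of 1.35, a C7-C9 bond order of 1.37 and a C6-C3 bond order of 1.51. The aldehyde bond shows a C1-O4 bond order of 1.44. I also read a synchronicity of 0.80 at the transition state. Along the path the bonds change in one stage.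

One last question: how far has the whole step come at the saddle point? On average the two forming bonds stand at 42% of their change in bond order at the transition state. The blind forecast that the transition state would be central holds: this is a central transition state.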